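`CC(=O)[N-:6]/[N+:7](C)=[N:2]/C(F)(F)F.C[C:9]#[CH:4]`

The ring in which the bonds change is made of N6, N7, N2, C9 and C4, five atoms at the saddle point of `CC(=O)[N-:6]/[N+:7](C)=[N:2]/C(F)(F)F.C[C:9]#[CH:4]>>CC(=O)[N:6]1[N:7](C)[N:2](C(F)(F)F)[C:9](C)=[CH:4]1`. As drawn, from left to right, this step is a 1,3-dipolar cycloaddition of an azimine to an alkyne.

What has to be known first is where each of these atoms starts. In the azimine, N6 carries the acetyl group and a formal negative charge, N7 carries a methyl group and a formal positive charge, and N2, joined to N7 by a double bond, carries the trifluoromethyl group. In the alkyne, C9 carries a methyl group and C4 a hydrogen, with a triple bond between them. What must change to reach the product? N2-C9 forms, and N6-C4 forms. N2-N7 drops to a single bond, and C9-C4 drops to a double bond. The drawn product has a five-membered ring and carries no formal charges.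

The structures name the bonds, but they give no energy. How high does the saddle point stand above the separated azimine and alkyne? How much does that number differ from one level to the next? Both questions stay open until each level has been heard.

The saddle point and the minima on both sides were optimised at B3LYP-D3(BJ)/def2-SVP in gas phase, and every other level here is a single point on those structures. What follows is electronic energy at B3LYP-D3(BJ)/def2-SVP in the gas phase wherever nothing else is named, with each barrier counted from the separated molecules. At the level of the optimisation, the step has a barrier of 7.3 kcal/mol in electronic energy above the separated molecules at B3LYP-D3(BJ)/def2-SVP in the gas phase. It comes with a reaction energy in electronic energy between the separate, relaxed molecules of the two sides at B3LYP-D3(BJ)/def2-SVP in the gas phase that comes to -63.8 kcal/mol.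

What does a change of basis set alone do? With the functional of the optimisation and another basis set, the step has a barrier of 12.7 kcal/mol in electronic energy above the separated molecules at B3LYP-D3(BJ)/def2-TZVP//B3LYP-D3(BJ)/def2-SVP in the gas phase. In electronic energy in the gas phase, the change from B3LYP-D3(BJ)/def2-SVP to B3LYP-D3(BJ)/def2-TZVP//B3LYP-D3(BJ)/def2-SVP raises the barrier, counted from the separated molecules, by 5.4 kcal/mol. The two ends of the step are then separated by a reaction energy in electronic energy between the separate, relaxed molecules of the two sides at B3LYP-D3(BJ)/def2-TZVP//B3LYP-D3(BJ)/def2-SVP in the gas phase that comes to -54.8 kcal/mol.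

And a change of functional? With that same basis set and a second functional, the calculation arrives at a barrier of 14.3 kcal/mol in electronic energy above the separated molecules at M06-2X/def2-TZVP//B3LYP-D3(BJ)/def2-SVP in the gas phase. In electronic energy in the gas phase, the change from B3LYP-D3(BJ)/def2-SVP to M06-2X/def2-TZVP//B3LYP-D3(BJ)/def2-SVP raises the barrier, counted from the separated molecules, by 7.0 kcal/mol. For the two ends, this level yields a reaction energy in electronic energy between the separate, relaxed molecules of the two sides at M06-2X/def2-TZVP//B3LYP-D3(BJ)/def2-SVP in the gas phase that comes to -61.2 kcal/mol.

One level remains to be asked about. With the basis set of the optimisation and a third functional, the step has a barrier of 6.6 kcal/mol in electronic energy above the separated molecules at PBE0-D3(BJ)/def2-SVP//B3LYP-D3(BJ)/def2-SVP in the gas phase, and it comes with a reaction energy in electronic energy between the separate, relaxed molecules of the two sides at PBE0-D3(BJ)/def2-SVP//B3LYP-D3(BJ)/def2-SVP in the gas phase that comes to -72.8 kcal/mol. In electronic energy in the gas phase, the change from B3LYP-D3(BJ)/def2-SVP to PBE0-D3(BJ)/def2-SVP//B3LYP-D3(BJ)/def2-SVP moves the barrier, counted from the separated molecules, by 0.7 kcal/mol, which counts as about the same.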